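The forecaster thought first of a dipole closing onto a double bond, and we can follow that on the board. Here is the whole step with its labels: `CN(C)C(=O)[CH:7]=[N+:4]=[N-:5].C/[CH:2]=[CH:1]/C=O>>CN(C)C(=O)[C@H:7]1[N:4]=[N:5][C@@H:1](C=O)[C@@H:2]1C`. To fix the names, partner A is `CN(C)C(=O)[CH:7]=[N+:4]=[N-:5]`, which bears N4, N5 and C7, and partner B is `C/[CH:2]=[CH:1]/C=O`, which bears C1 and C2. From the drawing alone we read that C7-C2 forms and N5-C1 forms, so the three atoms C7, N4 and N5 join C1 and C2 in a five-membered ring. In the product drawing C7 keeps its dimethylamide group, C1 keeps the aldehyde group and C2 keeps its methyl group.

Now the reasoning that somebody made from these drawings only. The forecaster reasoned that C7 is the nucleophilic end of the diazo unit and that N5 is its electrophilic end. It reasoned that the aldehyde group pulls density out of the double bond, so that C2 should be the poorer carbon and C1 the richer one. The forecaster judged this pairing of ends to be the favourable one, and a barrier of middling height was expected from it. The forecaster argued that the dimethylamide group is a weaker acceptor than an ester group would be, so that the dipole should stay fairly nucleophilic. From that it expected the carbon-carbon contact to be clearly the shorter of the two at the saddle point. The methyl group on C2 was expected to make that carbon somewhat harder to attack, which should push the barrier up a little and stretch the C7-C2 distance slightly. Finally, the forecaster reasoned that two sigma bonds made at the cost of two pi bonds should release a good deal of energy. A transition state near the reactant side was therefore expected, with both new bonds still long.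

Let us go through what the calculation has, beginning with geometry. The optimised saddle point has a single imaginary frequency of 428i cm-1, and the reacting atoms form a ring of five atoms there. In that structure we find C7-C2 measuring 2.06 Å at the transition state. On this carbon-carbon distance, the forecast of 2.25 Å for C7-C2 is 0.19 Å longer than the calculated value. The other contact comes out as N5-C1 measuring 2.45 Å. The forecast of 2.65 Å for N5-C1 is 0.20 Å longer than the calculated value. For scale, the ring once closed has C7-C2 measuring 1.54 Å at the product end of the path and N5-C1 measuring 1.50 Å.

Next we ask how the two contacts share the motion and the bonding. In the vibration that carries the system over the top, C7-C2 makes up 75% of the stretching of the two forming bonds in the imaginary mode. Before we quote any bond order, a word on definitions: bond orders are Wiberg bond orders in the IAO basis and charges are IAO charges, at B3LYP-D3(BJ)/def2-SVP. With that settled, the bond order of C7-C2 at the transition state, 0.45, is larger than that of N5-C1, 0.23. Within the two partners the calculation shows a C2-C1 bond order of 1.42 at the transition state and an N4-N5 bond order of 2.34. As for charge flow between the molecules, partner A has given up 0.16 e of charge at the transition state.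

Now the energies, and we need a convention: barriers are counted from the separated molecules; unless something else is named they are given in electronic energy, in the gas phase, at ωB97M-V/def2-TZVP//B3LYP-D3(BJ)/def2-SVP. Splitting the climb into its parts, we write down 22.8 kcal/mol of electronic energy to distort partner A into its transition-state shape at B3LYP-D3(BJ)/def2-SVP in the gas phase. For the other molecule the board gets 11.1 kcal/mol of electronic energy to distort partner B into its transition-state shape at B3LYP-D3(BJ)/def2-SVP in the gas phase. Against these stands an electronic interaction energy of -25.5 kcal/mol between the two distorted partners at the transition state at B3LYP-D3(BJ)/def2-SVP in the gas phase. The change across the whole step is a -28.9 kcal/mol reaction energy in electronic energy between the separate, relaxed molecules of the two sides at ωB97M-V/def2-TZVP//B3LYP-D3(BJ)/def2-SVP in the gas phase. What we came for is the height of the saddle point, and here we have a 15.0 kcal/mol barrier in electronic energy above the separated molecules at ωB97M-V/def2-TZVP//B3LYP-D3(BJ)/def2-SVP in the gas phase. Set beside that number, the blind forecast of 19.0 kcal/mol for the barrier in electronic energy above the separated molecules at ωB97M-V/def2-TZVP//B3LYP-D3(BJ)/def2-SVP in the gas phase lies 4.0 kcal/mol over the calculated value.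

What remains is where on the path this saddle point lies. Counted in bond order, C7-C2 stands at 47% of its change in bond order at the transition state, and N5-C1 stands at 23% of its change in bond order. On average the two forming bonds stand at 35% of their change in bond order. Regarding the position, the blind forecast that the transition state would be early holds: the saddle point is early.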